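The bonds to be made, read from `FC(F)(F)[C:7]#[N+:6][O-:2].COC[C:8]#[N:5]>>COC[c:8]1[o:2][n:6][c:7](C(F)(F)F)[n:5]1`, are C7-N5 and O2-C8, and the bonds that give way are the triple bonds C7-N6 and N5-C8. As drawn, from left to right, this step is a 1,3-dipolar cycloaddition of a nitrile oxide to a cyano group. The nitrile oxide is a chain of three atoms, C7, N6 and O2, with a positive formal charge on N6 and a negative formal charge on O2. Its carbon end, C7, carries a trifluoromethyl group. The other molecule is methoxyacetonitrile: its cyano carbon C8 carries a methylene group, which in turn carries a methoxy group, and its cyano nitrogen N5 has no other substituent. The two ends of the chain, C7 and O2, are the atoms that take on new partners: C7 bonds to N5 and O2 bonds to C8. C7-N6 drops to a double bond, and so does N5-C8. The product is a neutral five-membered ring with no formal charges, in which O2 and N6 are neighbours, C7 stands between N6 and N5, and C8 stands between N5 and O2. No structure was relaxed in a solvent model: each such model acts on the gas-phase geometries as they are; every barrier is taken from the separated molecules; the barriers told here are electronic energies, all at B3LYP-D3(BJ)/def2-SVP. This step's barrier stands at 8.9 kcal/mol in the gas phase and at 12.4 kcal/mol in a conductor-like polarizable continuum model of acetonitrile, a shift of +3.5 kcal/mol with the change of medium. Among the steps counted for the class, 66 in all, eight of ten shifts lie from +2.7 kcal/mol to +5.1 kcal/mol, around a median of +3.7 kcal/mol; this step, itself counted, lies within that span. For a further step that belongs to this class, the estimate of the barrier in the conductor-like model of acetonitrile is the value in the gas phase plus 3.7 kcal/mol; the margin that goes with the estimate is 1.4 kcal/mol, the farthest that the span runs from its median; the margin tells how well the one medium's barrier can stand in for the other's, nothing on the continuum model's accuracy. Taking this step as the case, 8.9 kcal/mol plus 3.7 kcal/mol is 12.6 kcal/mol, and the calculation in the conductor-like model of acetonitrile has 12.4 kcal/mol; the gap, 0.2 kcal/mol, lies inside the margin; had nothing been added, 3.5 kcal/mol would lie between the two.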